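`[CH:9]#[N+:1][NH-:5].C[C:7](C1CCCC1)=[CH2:6]`

Both reactions start from the same small molecule, `[CH:9]#[N+:1][NH-:5]`, in which C9 is triply bonded to N1 and N1 carries N5 with its hydrogen. Its partner is a terminal alkene: C6 is a bare methylene end, and C7 carries a methyl group and one other group. That other group is the one change. In the cyclopentyl member the alkene is `C[C:7](C1CCCC1)=[CH2:6]`, and in the tert-butoxycarbonyl member it is `CC(C)(C)OC(=O)[C:7](C)=[CH2:6]`. The changed group sits directly on a reacting atom, C7, and the atom it binds there is a ring carbon in one member and a carbonyl carbon in the other.

As drawn for the cyclopentyl member, the reaction is `[CH:9]#[N+:1][NH-:5].C[C:7](C1CCCC1)=[CH2:6]>>C[C@:7]1(C2CCCC2)[NH:5][N:1]=[CH:9][CH2:6]1`. Two bonds form, C9-C6 and N5-C7, and a ring of five atoms closes. C6-C7 drops to a single bond, and N1-C9 drops from a triple to a double bond. C7 ends as a ring carbon next to N5, carrying both the methyl group and the changed group.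

What should the change do to the barrier? The forecaster reasoned that a high-lying filled orbital of the small molecule would lead the interaction. It expected the ester group on C7 to lower the empty orbital of the alkene and to strengthen that interaction. A cyclopentyl group was thought to be a mild donor that would work against the reaction. The forecaster concluded that the tert-butoxycarbonyl member would have the lower barrier. It judged that the gap between the two would be distinct.

Energies are given in electronic energy at ωB97M-V/def2-TZVP//B3LYP-D3(BJ)/def2-SVP in the gas phase and a barrier is counted from the separated molecules, unless something else is named. The blind forecast that the tert-butoxycarbonyl member would have the lower barrier holds: the barrier in electronic energy above the separated molecules at ωB97M-V/def2-TZVP//B3LYP-D3(BJ)/def2-SVP in the gas phase for the tert-butoxycarbonyl member, 3.9 kcal/mol, is lower than that for the cyclopentyl member, 8.5 kcal/mol. On the size of the difference, the blind forecast of 3.0 kcal/mol for the gap by which the tert-butoxycarbonyl member would lie below the other, both barriers taken in electronic energy above the separated molecules at ωB97M-V/def2-TZVP//B3LYP-D3(BJ)/def2-SVP in the gas phase, came out 1.6 kcal/mol too small, which counts as a hit.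

In the calculation, the barrier in electronic energy above the separated molecules at ωB97M-V/def2-TZVP//B3LYP-D3(BJ)/def2-SVP in the gas phase of the cyclopentyl member lies 4.6 kcal/mol above that of the tert-butoxycarbonyl member.

How far has each bond come at the transition state? Charges are IAO charges and bond orders are Wiberg bond orders in the IAO basis, at B3LYP-D3(BJ)/def2-SVP. The changed group stands on C7. The bond to ask about is N5-C7, and then C9-C6. The two members are about the same in the share of its change in bond order that C9-C6 has made and the share of its change in bond order that N5-C7 has made, all at the transition state. The transition state is early in both members.

What sits on the reacting atoms at that point? On the two ends of N5-C7, the charge on C7 at the transition state of the tert-butoxycarbonyl member, -0.04 e, is more negative than that at the transition state of the cyclopentyl member, 0.06 e, and the charge on N5 at the transition state of the tert-butoxycarbonyl member, -0.36 e, is more positive than that at the transition state of the cyclopentyl member, -0.39 e. At C9, one end of the other new bond, the charge on C9 at the transition state of the cyclopentyl member, -0.15 e, is more negative than that at the transition state of the tert-butoxycarbonyl member, -0.11 e.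

Where does the step end? The reaction energy in electronic energy between the separate, relaxed molecules of the two sides at ωB97M-V/def2-TZVP//B3LYP-D3(BJ)/def2-SVP in the gas phase for the tert-butoxycarbonyl member, -68.7 kcal/mol, and that for the cyclopentyl member, -69.4 kcal/mol, are about the same. A second pair of barriers belongs here, in which the barrier in electronic energy above the separated molecules at B3LYP-D3(BJ)/def2-SVP in the gas phase for the cyclopentyl member, 4.7 kcal/mol, is higher than that for the tert-butoxycarbonyl member, -0.2 kcal/mol.

One atom remains, C6, the methylene end of the alkene. The charge on C6 at the transition state of the cyclopentyl member, -0.32 e, is more negative than that at the transition state of the tert-butoxycarbonyl member, -0.26 e. Does the charge on C6 go along with the barrier here?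

In this pair the lower barrier in electronic energy above the separated molecules at ωB97M-V/def2-TZVP//B3LYP-D3(BJ)/def2-SVP in the gas phase goes with the less negative charge on C6 at the transition state.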